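`C[N:1]1C[CH:4]=[C:3](O)[C:6]1=[O:9]`

Look at the ring of four reacting atoms at the saddle point: N1, C6, C3 and C4. Every bond that changes here touches one of these atoms, and O9 hangs on C6 just outside.

Where do we start from? From `C[N:1]1C[CH:4]=[C:3](O)[C:6]1=[O:9]`, a ring of five atoms as drawn, in which N1 carries a methyl group and C3 carries a hydroxyl group. Read the bonds off the drawing. N1 is bonded to C6, C6 bears the carbonyl oxygen O9, and C3 and C4 share a double bond.

What does the step do to them? N1-C6 breaks. N1-C4 forms. C3-C4 drops to a single bond. C6-C3 rises to a double bond. You end at `C[N:1]1C[CH:4]1[C:3](O)=[C:6]=[O:9]`, where nitrogen now sits in a ring of three atoms as drawn, and C3, C6 and O9 make a chain of two double bonds. The whole step reads `C[N:1]1C[CH:4]=[C:3](O)[C:6]1=[O:9]>>C[N:1]1C[CH:4]1[C:3](O)=[C:6]=[O:9]`.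

Now you need an energy, and an energy always comes with a convention. Here energies are given in electronic energy at B3LYP-D3(BJ)/def2-SVP in the gas phase, unless something else is named, and a barrier is counted from the minimum at the reactant end of the path. The saddle point and the minima on both sides were optimised at that level, and every other level is a single point on those structures.

That leaves the questions for today. How much does the barrier move when you take the dispersion term away? How much does it move when you go to each of the two other levels?

Take the dispersion term to begin with: at B3LYP-D3(BJ)/def2-SVP, in electronic energy, the D3(BJ) dispersion term moves the barrier, counted from the minimum at the reactant end of the path, by 0.2 kcal/mol, which counts as about the same.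

And the next level? In the calculation, set against B3LYP-D3(BJ)/def2-SVP, M06-2X/def2-TZVP//B3LYP-D3(BJ)/def2-SVP moves the barrier, counted from the minimum at the reactant end of the path, by 0.1 kcal/mol, which counts as about the same, both in electronic energy in the gas phase.

One level is left, and for it, set against B3LYP-D3(BJ)/def2-SVP, ωB97M-V/def2-TZVP//B3LYP-D3(BJ)/def2-SVP moves the barrier, counted from the minimum at the reactant end of the path, by 0.3 kcal/mol, which counts as about the same, both in electronic energy in the gas phase.

Those are the shifts. How high is the barrier itself at each level? Going through the levels in turn, keeping the structures of the saddle point and of the minima on both sides as B3LYP-D3(BJ)/def2-SVP gave them, the barrier in electronic energy above the minimum at the reactant end of the path in the gas phase is 98.4 kcal/mol at B3LYP-D3(BJ)/def2-SVP, 98.2 kcal/mol at B3LYP/def2-SVP, 98.3 kcal/mol at M06-2X/def2-TZVP and 98.1 kcal/mol at ωB97M-V/def2-TZVP.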